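`COC(=O)C[c:1]1[n:5][n:6][n:4](-c2ccccc2)[n:7]1`

What barrier and reaction energy does this step have at each of five levels of theory on one set of geometries, and what shift does each level bring against the geometry's own level?

The ring of the reactant has five atoms: C1, N5, N6, N4 and N7. C1 carries a methylene group that leads on to the methyl ester group, and N4 carries the phenyl group; N5, N6 and N7 carry no substituent. The step as drawn is `COC(=O)C[c:1]1[n:5][n:6][n:4](-c2ccccc2)[n:7]1>>COC(=O)C[C:1]#[N+:7][N-:4]c1ccccc1.[N:5]#[N:6]`. The step drawn here, read from left to right, is a loss of dinitrogen from a 2,5-disubstituted tetrazole to a nitrile imine. Two bonds break, C1-N5 and N4-N6. N5 and N6 leave as a separate molecule with a triple bond between them. In the other product N7 stands between C1 and N4, with a triple bond to C1, a formal positive charge on N7 and a formal negative charge on N4.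

How high is the saddle point between these two sides, and what does the reaction energy come to? How far do these numbers differ from level to level? The saddle point and the minima on both sides were optimised at B3LYP-D3(BJ)/def2-SVP, and every other level here is a single point on those geometries. Energies are given in electronic energy at B3LYP-D3(BJ)/def2-SVP in the gas phase, unless something else is named, and a barrier is counted from the reactant at its lowest located minimum. The calculation finds a barrier in electronic energy above the reactant at its lowest located minimum at B3LYP-D3(BJ)/def2-SVP in the gas phase that comes to 39.5 kcal/mol. The two sides are separated by a reaction energy in electronic energy between the separate, relaxed molecules of the two sides at B3LYP-D3(BJ)/def2-SVP in the gas phase that comes to 21.4 kcal/mol.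

Take first the level that differs from the geometry's own in its basis set alone. Here the step has a barrier in electronic energy above the reactant at its lowest located minimum at B3LYP-D3(BJ)/def2-TZVP//B3LYP-D3(BJ)/def2-SVP in the gas phase that comes to 36.0 kcal/mol. Between its two sides lies a reaction energy in electronic energy between the separate, relaxed molecules of the two sides at B3LYP-D3(BJ)/def2-TZVP//B3LYP-D3(BJ)/def2-SVP in the gas phase that comes to 15.0 kcal/mol. In electronic energy in the gas phase, the change from B3LYP-D3(BJ)/def2-SVP to B3LYP-D3(BJ)/def2-TZVP//B3LYP-D3(BJ)/def2-SVP lowers the barrier, counted from the reactant at its lowest located minimum, by 3.5 kcal/mol.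

What do M06-2X/6-31G(d) and M06-2X/def2-TZVP give, one basis set after the other? The first of the two yields a barrier in electronic energy above the reactant at its lowest located minimum at M06-2X/6-31G(d)//B3LYP-D3(BJ)/def2-SVP in the gas phase that comes to 48.6 kcal/mol. The step also carries a reaction energy in electronic energy between the separate, relaxed molecules of the two sides at M06-2X/6-31G(d)//B3LYP-D3(BJ)/def2-SVP in the gas phase that comes to 25.6 kcal/mol. In electronic energy in the gas phase, the change from B3LYP-D3(BJ)/def2-SVP to M06-2X/6-31G(d)//B3LYP-D3(BJ)/def2-SVP raises the barrier, counted from the reactant at its lowest located minimum, by 9.0 kcal/mol. The second of the two yields a barrier in electronic energy above the reactant at its lowest located minimum at M06-2X/def2-TZVP//B3LYP-D3(BJ)/def2-SVP in the gas phase that comes to 46.2 kcal/mol. Beside it stands a reaction energy in electronic energy between the separate, relaxed molecules of the two sides at M06-2X/def2-TZVP//B3LYP-D3(BJ)/def2-SVP in the gas phase that comes to 18.8 kcal/mol. In electronic energy in the gas phase, the change from B3LYP-D3(BJ)/def2-SVP to M06-2X/def2-TZVP//B3LYP-D3(BJ)/def2-SVP raises the barrier, counted from the reactant at its lowest located minimum, by 6.7 kcal/mol.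

The remaining level pairs a third functional with the basis set of the geometry's own level. The step there has a barrier in electronic energy above the reactant at its lowest located minimum at ωB97X-D/def2-SVP//B3LYP-D3(BJ)/def2-SVP in the gas phase that comes to 50.5 kcal/mol. Its two sides are separated by a reaction energy in electronic energy between the separate, relaxed molecules of the two sides at ωB97X-D/def2-SVP//B3LYP-D3(BJ)/def2-SVP in the gas phase that comes to 28.7 kcal/mol. In electronic energy in the gas phase, the change from B3LYP-D3(BJ)/def2-SVP to ωB97X-D/def2-SVP//B3LYP-D3(BJ)/def2-SVP raises the barrier, counted from the reactant at its lowest located minimum, by 11.0 kcal/mol.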